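Before any number is trusted, what do the drawn structures themselves say? The reactant `[H]/N=C(/C[CH2:6][CH2:3][OH:9])[CH:7]=[O:2]` is an open chain. An imine carbon carries on one side the aldehyde group, C7 with its oxygen O2, and on the other side a chain of three methylene groups that ends in a hydroxyl group. In that chain C6 is the middle methylene, C3 is the methylene that bears O9, and H9 is the hydroxyl hydrogen.

The products are formaldehyde, `[O:9]=[CH2:3]`, and the cyclic imino alcohol `[H]/N=C1/C[CH2:6][CH:7]1[OH:2]`, whose ring as drawn has four members. Reading one side against the other gives the bookkeeping. C3-C6 breaks and O9-H9 breaks, which frees C3 and O9 as a fragment of their own. C3-O9 rises to a double bond. C6-C7 forms, and O2-H9 forms. C7-O2 drops to a single bond. At the saddle point the reacting atoms form a ring of six atoms: H9, O9, C3, C6, C7 and O2.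

The saddle point and the minima on both sides of it were optimised at B3LYP-D3(BJ)/def2-SVP; each further level is a single point on those geometries. What has to be known next? How high is the barrier at the level of the geometries, what does each further level make of it, and by how much does each differ from the first?

An energy needs its convention, and here what follows is electronic energy at B3LYP-D3(BJ)/def2-SVP in the gas phase wherever nothing else is named, with each barrier counted from the minimum at the reactant end of the path.

For the barriers, on the geometries optimised at B3LYP-D3(BJ)/def2-SVP, the saddle point's and those of the minima on both sides, the barrier in electronic energy above the minimum at the reactant end of the path in the gas phase comes to 72.0 kcal/mol at B3LYP-D3(BJ)/def2-SVP, 72.6 kcal/mol at B3LYP/def2-SVP and 77.2 kcal/mol at ωB97M-V/def2-TZVP.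

What lies between the two ends of the path? The level of the geometries yields a 27.2 kcal/mol reaction energy in electronic energy between the minima at the two ends of the path at B3LYP-D3(BJ)/def2-SVP in the gas phase. The same level stripped of its dispersion term has a 24.8 kcal/mol reaction energy in electronic energy between the minima at the two ends of the path at B3LYP/def2-SVP//B3LYP-D3(BJ)/def2-SVP in the gas phase. The third level returns a 25.2 kcal/mol reaction energy in electronic energy between the minima at the two ends of the path at ωB97M-V/def2-TZVP//B3LYP-D3(BJ)/def2-SVP in the gas phase.

What remains to be asked is the distance of each barrier from the reference. For the second level, set against B3LYP-D3(BJ)/def2-SVP, B3LYP/def2-SVP//B3LYP-D3(BJ)/def2-SVP moves the barrier, counted from the minimum at the reactant end of the path, by 0.7 kcal/mol, which counts as about the same, both in electronic energy in the gas phase. For the third, set against B3LYP-D3(BJ)/def2-SVP, ωB97M-V/def2-TZVP//B3LYP-D3(BJ)/def2-SVP raises the barrier, counted from the minimum at the reactant end of the path, by 5.2 kcal/mol, both in electronic energy in the gas phase.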